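How high is the barrier of the step below? The reaction is `FC(F)(F)[C:7]#[CH:9].C[B:5](C)[Br:4]>>C[B:5](C)/[C:7](C(F)(F)F)=[CH:9]\[Br:4]`. The step drawn here, read from left to right, is a haloboration of an alkyne, boron and the halogen adding to one side over four centres. Partner A is `[CH:9]#[C:7]C(F)(F)F`, which bears C7 and C9, and partner B is `C[B:5](C)[Br:4]`, which bears Br4 and B5. In partner A, C7 bears the trifluoromethyl group, C9 bears a hydrogen, and the two carbons share a triple bond. In partner B, B5 bears two methyl groups and Br4. Two bonds form, C7-B5 and C9-Br4, and one breaks, B5-Br4. C7-C9 drops to a double bond. Bromine thus moves from B5 to C9, while boron ends up on C7, and the drawn product has B5 and Br4 on the same side of that double bond.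

How long are the three bonds at the transition state? The optimised structure has lengths of 1.84 Å for C7-B5 and 2.66 Å for C9-Br4 and 2.14 Å for B5-Br4 at the transition state. The end points of these bonds along the path are B5-Br4 at 1.96 Å at the reactant end of the path, C7-B5 at 1.59 Å at the product end of the path and C9-Br4 at 1.90 Å. This saddle point has a single imaginary frequency of 246i cm-1. Which bond carries the motion in that mode? In the calculation, C7-B5 makes up 60% of the stretching of the three forming and breaking bonds in the imaginary mode.

Charges are IAO charges and bond orders are Wiberg bond orders in the IAO basis, at B3LYP-D3(BJ)/def2-SVP. How far has each bond come? C7-B5 has made 50% of its change in bond order at the transition state, C9-Br4 has made 18% of its change in bond order, and B5-Br4 has made 35% of its change in bond order. C7-B5 is further along than C9-Br4 at the transition state: the bond order of C9-Br4 at the transition state, 0.19, is smaller than that of C7-B5, 0.47. The three forming and breaking bonds have made 34% of their change in bond order on average at the transition state, and the transition state is early. The path has a single stage.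

Which partner gives up electrons as these bonds change? Partner A has given up 0.19 e of charge at the transition state, and partner B has taken up 0.19 e of charge at the transition state.

What does it cost to bend each partner into its shape at the saddle point, and what is returned? The level is B3LYP-D3(BJ)/def2-TZVP//B3LYP-D3(BJ)/def2-SVP in the gas phase, the energies are given in free energy (low modes after Grimme, 1 atm) and a barrier is counted from the separated molecules, unless something else is named. For the bending, the electronic distortion energy of partner B at B3LYP-D3(BJ)/def2-SVP in the gas phase, 19.1 kcal/mol, is larger than that of partner A, 10.0 kcal/mol. Opposite these costs stands an electronic interaction energy of -16.7 kcal/mol between the two distorted partners at the transition state at B3LYP-D3(BJ)/def2-SVP in the gas phase.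

The opening question now has its answer: the step has a barrier that comes to 30.0 kcal/mol in free energy (low modes after Grimme, 1 atm) above the separated molecules at B3LYP-D3(BJ)/def2-TZVP//B3LYP-D3(BJ)/def2-SVP in the gas phase. Where does the step end? The calculation places it at a reaction energy of -7.1 kcal/mol in free energy (low modes after Grimme, 1 atm) between the separate, relaxed molecules of the two sides at B3LYP-D3(BJ)/def2-TZVP//B3LYP-D3(BJ)/def2-SVP in the gas phase.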